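The part that moves in each molecule is a single bond joining two aromatic rings, and the answer begins with the atoms flanking that bond. The source of the geometries and energies is a neural network potential, OrbMol v2. Compound P is `CC(=O)[O:8][c:6]1ccc[cH:7][c:1]1-[c:9]1[cH:2]c(C(F)(F)F)n[n:4]1-[c:5]1ccc(S(N)(=O)=O)cc1`. In it, C1 belongs to a benzene ring and C9 to a pyrazole ring, in which N4 is one of the adjacent nitrogens. Compound Q is `CC(C)C(=O)Nc1cc(C(=O)O)c[c:17](-[c:11]2ccc[cH:13][c:10]2-[c:12]2[c:14](OCc3ccccc3)ccc(Cl)[cH:16]2)c1`. In it, C10 and C12 each belong to a benzene ring. Around C1-C9 of compound P, C6 bears an ester oxygen, C7 bears a hydrogen, N4 bears an aryl ring and C2 bears a hydrogen. Around C10-C12 of compound Q, C14 bears an ether oxygen, C16 bears a hydrogen, C11 bears an aryl ring and C13 bears a hydrogen. These patterns are alike in kind: the oxygen and the aryl group sit on opposite rings of the axis. They differ in the atom carrying the aryl group, a pyrazole nitrogen in compound P and a benzene carbon in compound Q. They also differ at the oxygen, which carries an acetyl group in compound P and a benzyl group in compound Q. In each the step is the passage of two linked aromatic rings through one plane. Going through the plane brings C6 of compound P past C2 and C7 past N4. A turn about N4-C5 of compound P comes with the motion. The angle between the two ring planes of compound P reads 1° at the transition state, against about 50° at the start and about 70° at the end. Going through the plane brings C11 of compound Q past C16 and C13 past C14. The group joined through C17-C11 of compound Q turns as well. The twist of one ring against the other of compound Q reads 0° at the saddle point, against about 75° at the start and about 90° at the end. Barriers count from the starting minimum, in gas-phase electronic energy. The calculation places a saddle point 10.3 kcal/mol above the start for compound P and finds a barrier of 17.4 kcal/mol for compound Q. One starting conformer of each molecule was followed. On the edge where C6 of compound P faces C2, the closest contact at the saddle point is O8···H2 at 2.24 Å, and at the transition state, where C11 of compound Q meets C16, C17···H16 is down to 2.09 Å. The potential was trained to match ωB97M-V with def2-TZVPD. Counted from the start, the final form of compound P is 2.3 kcal/mol higher, and counted from the start, the final form of compound Q is 2.4 kcal/mol higher. One transition state was computed for each molecule, and more may exist. Set side by side, the two saddle points give the comparison this question asks for. From compound P to compound Q the barrier goes up by 7.1 kcal/mol. Compound P carries a sulfonamide and a trifluoromethyl group, whereas compound Q carries an amide, a carboxylic acid and a chlorine. These molecules differ in more than the groups next to the axis.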